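Look at the reaction on the board, `C/[CH:9]=[CH:8]/[C:4](N)=[CH:2]/N>>C[C@H:9]1[C@H:2](N)[C:4](N)=[CH:8]1`, and start with the groups you can read straight off it: an amino group sits on C2, a second amino group sits on C4, a methyl group sits on C9, and C8 bears a hydrogen alone. A carbon-carbon bond forms, a carbon-carbon single bond becomes a double bond and two carbon-carbon double bonds become single bonds: this step and the other members of its class, steps that start from one molecule, taken from a public data set and computed anew, share this pattern of bonds. Membership goes by the changing bonds and by which of them share an atom, not by what else the molecule bears; the largest member has 10 non-hydrogen atoms.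

What do you have in front of you at the start? An open chain, `C/[CH:9]=[CH:8]/[C:4](N)=[CH:2]/N`, and it is a diene: C8-C9 and C4-C2 are its two double bonds, and the single bond C4-C8 joins them. Which atoms have to meet? The two ends of the diene, C2 and C9, and so C2-C9 forms. What happens to the bonds in between? C8-C9 drops to a single bond, C4-C2 drops to a single bond, and C4-C8 rises to a double bond. What do you get? You get `C[C@@H:9]1[CH:8]=[C:4](N)[C@H:2]1N`, a cyclobutene, with a ring of four carbons closed by the new bond. C2 now bears an amino group and a hydrogen, C9 bears a methyl group and a hydrogen, and both are drawn as stereocentres. C4 and C8 are now the two carbons of the ring's double bond, with the amino group on C4.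

Gas phase, electronic energies, barriers from the minimum at the reactant end of the path; the geometries come from B3LYP-D3(BJ)/def2-SVP. At B3LYP/def2-SVP this step's barrier is 34.2 kcal/mol, at B3LYP-D3(BJ)/def2-SVP 33.6 kcal/mol: a move by -0.6 kcal/mol. In its class, 388 steps computed alike, the same change comes to -0.5 kcal/mol in the median and to between -1.2 kcal/mol and +0.1 kcal/mol in eight of ten: this step lies inside that span. The class's median move is small, -0.5 kcal/mol, so it is the allowance that counts; the barrier at B3LYP-D3(BJ)/def2-SVP of a next step computed alike is estimated by its barrier at B3LYP/def2-SVP with the class's median added, give or take 0.7 kcal/mol: of the steps counted, eight of ten or more bear that out. Taken as it is, this step's barrier at B3LYP/def2-SVP misses the one at B3LYP-D3(BJ)/def2-SVP by 0.6 kcal/mol; the sum with the median, 33.7 kcal/mol, is 0.1 kcal/mol off, within the allowance. This step is itself among the 388 steps counted.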